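Three bonds are at stake in `CCC[C:7]1([N+:3](=[O:5])[O-:9])CCC[CH2:4]1>>CCC[C:7]1=[CH:4]CCC1.[N:3](=[O:5])[OH:9]`: H4-O9 has to form, while H4-C4 and C7-N3 have to break. The step drawn here, read from left to right, is a five-centre loss of nitrous acid from a nitroalkane.

Now the drawing. The ring of the starting material has five carbons. C7 is a ring carbon that carries both the propyl chain and the nitro group, attached through N3. C4 is its neighbour in the ring and holds H4. O9 is the nitro oxygen with the formal negative charge, and O5 is the other oxygen. Walk from H4 through C4, C7 and N3 to O9, and you have named all five centres of the step. On the product side, C4-C7 rises to a double bond in the ring, and N3, O5, O9 and H4 end up in one molecule of nitrous acid.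

Before I would trust this on a route, I want some plain answers. Does the hydrogen cross to oxygen in the same event that takes the nitrogen off carbon, or does the path stop at an intermediate? Which bond has travelled furthest at the top? And what does the climb cost?

For what comes next, by bond order is meant the Wiberg bond order in the IAO basis, by charge the IAO charge, at B3LYP-D3(BJ)/def2-SVP. On the intermediate, the path has a single stage. The saddle point has a single imaginary frequency of 1248i cm-1. Which bonds carry that motion? Of the stretching of the three forming and breaking bonds in the imaginary mode, C7-N3 makes up 0%.

Now the geometry. The reactant has an H4-C4 distance of 1.10 Å at the reactant end of the path and a C7-N3 distance of 1.55 Å. The saddle point shows lengths of 1.29 Å for H4-O9 and 1.34 Å for H4-C4 and 2.33 Å for C7-N3 at the transition state.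

How far has each bond got? C7-N3 stands at 79% of its change in bond order, and H4-C4 stands at 56% of its change in bond order. The bond order of H4-C4 at the transition state, 0.44, is larger than that of C7-N3, 0.17. Here at the transition state, C7-N3 is further along than H4-C4, and at the transition state, H4-O9 is less advanced than C7-N3. As for the two bonds to the travelling hydrogen, along the path H4-C4 and H4-O9 change together. Over the whole set, the three forming and breaking bonds have made 62% of their change in bond order on average at the transition state, and the transition state is late.

What about the charge on the nitrogen that is leaving carbon? The calculation places 0.54 e on N3 at the reactant end of the path and 0.25 e on N3 at the transition state. For the hydrogen in transit, the figures are 0.15 e on H4 at the reactant end of the path and 0.27 e on H4 at the transition state.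

That leaves the price of the step. For the energies, the level is ωB97X-D/def2-TZVP//B3LYP-D3(BJ)/def2-SVP in the gas phase, the energies are given in electronic energy and a barrier is counted from the reactant at its lowest located minimum, unless something else is named. The climb comes out as a 42.6 kcal/mol barrier at ωB97X-D/def2-TZVP//B3LYP-D3(BJ)/def2-SVP in the gas phase, in electronic energy, above the reactant at its lowest located minimum. And where does the step end? The calculation closes it with a reaction energy of 22.2 kcal/mol at ωB97X-D/def2-TZVP//B3LYP-D3(BJ)/def2-SVP in the gas phase, in electronic energy, between the separate, relaxed molecules of the two sides.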